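The groups at the reacting atoms can be read from the drawing, `C[S@@:1](=[O:6])[C:9]1(c2ccc(C#N)cc2)CC[CH2:3]1>>C[S:1][OH:6].N#Cc1ccc([C:9]2=[CH:3]CC2)cc1`. The step drawn here, read from left to right, is a sulfoxide syn elimination. The reactant is a cyclobutane with two substituents on a single ring carbon. That carbon, C9, carries the sulfur S1 and a phenyl ring with a cyano group in the para position. S1 bears a methyl group and the oxygen O6, which is drawn doubly bonded to it, and S1 is a stereocentre as drawn. C3 is a ring neighbour of C9, a methylene carbon with two hydrogens, of which H3 is the one that moves. The other ring neighbour of C9 is an unlabelled methylene carbon, and a second unlabelled methylene carbon joins that one to C3. The product side shows two separate molecules. In one, S1 carries the methyl group and O6, and O6 carries the former H3. The other is a cyclobutene with the para-cyanophenyl group on C9. H3 passes from C3 to O6: H3-C3 is lost and H3-O6 is a new bond. C9-S1 breaks, which parts the sulfur fragment from the ring. C3-C9 rises to a double bond, and S1-O6 drops to a single bond. In the drawn product, C3 has one hydrogen left, and C9 has the phenyl ring as its sole substituent outside the ring. One set of geometries, optimised at B3LYP-D3(BJ)/def2-SVP, serves both levels; the comparison is of electronic energies in the gas phase; a reaction energy is the difference between the separate, relaxed molecules of the two sides. The reaction energy of this step is 14.4 kcal/mol at B3LYP-D3(BJ)/def2-SVP, 19.7 kcal/mol at B3LYP-D3(BJ)/def2-TZVP: the reaction energy shifts by +5.3 kcal/mol. For this class (121 counted steps), the shift has a median of +4.7 kcal/mol, eight of ten from +2.9 kcal/mol to +6.1 kcal/mol; among those counted, this step lies inside that span. With a further step of this class in hand, the reaction energy at B3LYP-D3(BJ)/def2-TZVP is estimated as the one at B3LYP-D3(BJ)/def2-SVP plus 4.7 kcal/mol, with a margin of 1.8 kcal/mol (how far that span reaches from its median); that margin is on the change of level alone. On this step: 14.4 kcal/mol plus 4.7 kcal/mol gives 19.1 kcal/mol, against 19.7 kcal/mol at B3LYP-D3(BJ)/def2-TZVP; the difference, 0.6 kcal/mol, is inside the margin; if the 4.7 kcal/mol is left out, the gap comes to 5.3 kcal/mol.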